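In the step `COc1ccc(Cl)c(-c2nnc3sc(-c4cc(O)nc(OC[CH:2]=[CH2:8])[c:6]4)nn23)c1>>COc1ccc(Cl)c(-c2nnc3sc(-c4cc(O)nc5[c:6]4[C@@H:2]([CH2:8])CO5)nn23)c1`, C6 is a pyridine ring carbon that carries the unpaired electron as drawn. One neighbouring ring carbon bears the allyloxy group, and the other bears the fused bicyclic heterocycle, which contains sulfur and is linked to a benzene ring with chloro and methoxy groups. Within the allyloxy group, C2 is the inner alkene carbon, bonded to the methylene next to the oxygen, and C8 is the terminal alkene carbon. The drawing shows an attack of an aryl radical on an allyl group that makes a five-membered ring. One bond forms, C2-C6, and C8-C2 becomes a single bond. In the product, C2 belongs to the new ring, and C8 is a methylene carbon outside it that carries the unpaired electron. How far apart are C2 and C6 at the saddle point, and how much has C8-C2 lengthened there? The computation shows C2-C6 at 2.33 Å at the saddle, beside C8-C2 at 1.34 Å in the transition state. For comparison, the left-hand structure has a C8-C2 distance of 1.33 Å at the reactant end of the path. The right-hand structure has C8-C2 at 1.49 Å in the path's last minimum and a C2-C6 distance of 1.51 Å at the end of the path. What remains is the energy: how large is the barrier, and how far apart do the two sides lie? Geometries and energies were produced by OrbMol v2, a neural network potential. For the numbers that come next, counting starts at the minimum on the reactant side, with gas-phase electronic energy. The closure has a barrier of 1.3 kcal/mol. The step has a reaction energy of -36.3 kcal/mol, between the path's two minima. The barrier rests on one initial conformer. The potential approximates ωB97M-V/def2-TZVPD.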